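`C/[C:4](c1c(F)c(F)c(F)c(F)c1F)=[S+:9]\[O-:8].N#C[C:2]#[C:5]C#N>>C[C@@:4]1(c2c(F)c(F)c(F)c(F)c2F)[S:9][O:8][C:5](C#N)=[C:2]1C#N`

`CC(C)C/[C:4](C)=[S+:9]/[O-:8].N#C[C:2]#[C:5]C#N>>CC(C)C[C@:4]1(C)[S:9][O:8][C:5](C#N)=[C:2]1C#N`

Each of the two reactions drawn here, read from left to right, is a 1,3-dipolar cycloaddition of a sulfine (a thiocarbonyl oxide) to an alkyne.

One group changes between the pentafluorophenyl member and the isobutyl member: the substituent on C4, a pentafluorophenyl ring in the one and an isobutyl group in the other. The pentafluorophenyl ring is bound to C4 through one ring carbon, and the other five ring carbons each bear a fluorine. The isobutyl group is bound to C4 through a methylene carbon, and the next carbon along bears two methyl groups. In both sulfines, C4 also carries a methyl group and is double-bonded to S9, and S9 is bonded to O8. The drawing puts a formal positive charge on S9 and a formal negative charge on O8. The partner is the same alkyne in both: C2 and C5 are joined by a triple bond, and each bears one cyano group.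

Two bonds form: C4-C2 and O8-C5. Nothing breaks as drawn. C4-S9 drops to a single bond, and C2-C5 drops to a double bond. Worth remembering: the varied group sits directly on C4, an atom that gains a bond. Each product is a ring of five atoms, C4, S9, O8, C5 and C2, with no formal charges. In it, C4 is a saturated carbon holding the methyl group and the varied group, and C2 and C5 each keep their cyano group on the ring double bond.

Both kinds of energy are computed on one set of geometries, optimised at B3LYP-D3(BJ)/def2-SVP, with the harmonic frequencies from there; for either member a barrier is the height above the separated molecules; no lower barrier is named where the two lie within 1.0 kcal/mol; the numbers compared are barriers at B3LYP-D3(BJ)/def2-SVP in the gas phase; 298.15 K and 1 atm, ideal gas, are the conditions of the free energies; the free energy, unlike the electronic energy, counts that two separate molecules give up free motion to reach one saddle point.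

In electronic energy the barrier is 8.8 kcal/mol for the pentafluorophenyl member and 7.7 kcal/mol for the isobutyl member: the two lie 1.1 kcal/mol apart, and the isobutyl member has the lower barrier.

The barriers in free energy are 21.5 kcal/mol for the pentafluorophenyl member and 20.3 kcal/mol for the isobutyl member; the isobutyl member's is the lower by 1.2 kcal/mol.

From electronic energy to free energy the pentafluorophenyl member's barrier moves by +12.7 kcal/mol and the isobutyl member's by +12.6 kcal/mol; the gap, the isobutyl member's barrier less the pentafluorophenyl member's, goes from -1.1 kcal/mol to -1.2 kcal/mol: a move of 0.1 kcal/mol.

Taking the counted pairs of the class together, 562 pairs of 457 reactions, by size, the median move is 13.5 kcal/mol for a barrier and 0.4 kcal/mol for a gap, and eight gaps of ten move by 0.7 kcal/mol or less; where the gap is called in electronic energy, in 276 pairs, the order holds in free energy in 221, turns in none and is too close to call in 55; this pair is among those counted.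

For a further pair of this class, what the gap is in electronic energy serves as the estimate in free energy, and eight of ten stay within 0.7 kcal/mol of that; the barriers themselves move at least twice as far: 13.5 kcal/mol in the median against 0.4 kcal/mol; how true the harmonic treatment is lies outside these numbers.

Worked on this pair: a move of 0.1 kcal/mol, within the allowance of 0.7 kcal/mol; the pair's order holds: the isobutyl member has the lower barrier in electronic energy and in free energy.

How often such an estimate holds was counted on some computed cases of the class; for further cases it may hold less often.

Oxidised sulfur needs a larger basis than def2-SVP. On the same geometries the more reliable ωB97M-V/def2-TZVP gives electronic barriers of 18.1 kcal/mol for the pentafluorophenyl member and 16.8 kcal/mol for the isobutyl member.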